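Let us put the step on the board and read it from left to right: `COC(=O)[C@:9]12[C@H](F)C[C@H:1]([CH:5]=[CH:8]1)[O:7][C:6]2=O>>COC(=O)[C:9]1=[CH:8][CH:5]=[CH:1]C[C@H]1F.O=[C:6]=[O:7]`. The forecaster thought that this bridged lactone would come apart with both of its bridge bonds only partly cleaved at the saddle point. As drawn, from left to right, this step is a retro-Diels-Alder loss of carbon dioxide from the bicyclic adduct of a 2-pyrone and an alkene.

Let us walk round the drawing one atom at a time. C9 is a quaternary bridgehead. It carries the ester group, the lactone carbonyl carbon C6, the alkene carbon C8 and a ring carbon that bears the fluorine. C1 is the other bridgehead, and it carries O7, the alkene carbon C5 and a methylene carbon. That methylene carbon is joined to the fluorine-bearing carbon, and C6 is joined to O7. Three bridges of two atoms each therefore link the bridgeheads. Two bonds break, C9-C6 and C1-O7. The atoms C6 and O7 leave with the carbonyl oxygen as carbon dioxide, and O7-C6 rises to a double bond. On the other side, C8-C5 drops to a single bond, C9-C8 rises to a double bond and C5-C1 rises to a double bond. What remains is a six-membered ring with the ester group and the fluorine still on it.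

The forecaster reasoned from the ester group on C9. It reasoned that partial radical or cationic character developing at C9 would be delocalized into the ester carbonyl as C9-C6 lengthened, a premise that holds for a radical but is mistaken for a cation, which the electron-withdrawing ester destabilizes. The forecaster expected C9-C6 to run ahead for that reason, and it expected that bond to be the longer of the two at the transition state. The forecaster judged that C1-O7 would be anchored at a secondary allylic carbon with less stabilization. The forecaster concluded that the transition state would be central. The forecaster expected a barrier somewhat lowered by the conjugating ester.

We now have three questions for the calculation: how long are the two bonds at the top of the climb, how far have they come there, and how high is that top?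

We start at the saddle point, which the optimised structure marks with a single imaginary frequency of 530i cm-1. On the carbon-carbon side, the path runs from a C9-C6 distance of 1.54 Å at the reactant end of the path to a C9-C6 distance of 1.84 Å at the transition state. The forecast of 2.30 Å for C9-C6 was 0.46 Å too long. Across the board on the carbon-oxygen side, we go from a C1-O7 distance of 1.46 Å at the reactant end of the path to a C1-O7 distance of 2.13 Å at the transition state. The forecast of 2.05 Å for C1-O7 was 0.08 Å too short, which counts as a hit.

How far has each bond come at that point? We need our terms for that: the charges are IAO charges and the bond orders are of Wiberg's kind, in the IAO basis, at B3LYP-D3(BJ)/def2-SVP. The saddle point carries a bond order of 0.55 for C9-C6 at the transition state and a bond order of 0.29 for C1-O7. In the ring we read a bond order of 1.21 for C9-C8, a bond order of 1.39 for C5-C1 and a bond order of 1.50 for C8-C5. The departing fragment has a bond order of 1.51 for O7-C6. C9-C6 stands at 39% of its change in bond order, and C1-O7 stands at 68% of its change in bond order. The forecast that C9-C6 would run ahead and be the longer bond does not hold: C1-O7 is both further along and longer. On average the two breaking bonds stand at 53% of their change in bond order. The blind forecast that the transition state would be central holds: the saddle point is central.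

Now the motion at the top. Of the stretching of the two breaking bonds in the imaginary mode, C9-C6 makes up 61%. We look at one atom as well, the oxygen of the bridge, with O7 with a charge of -0.33 e at the reactant end of the path and then O7 with a charge of -0.43 e at the transition state.

That leaves the energies. Unless something else is named, barriers are counted from the reactant at its lowest located minimum and given in electronic energy with zero-point energy, in the gas phase, at ωB97M-V/def2-TZVP//B3LYP-D3(BJ)/def2-SVP. The step as a whole comes out with a reaction energy of -10.2 kcal/mol at ωB97M-V/def2-TZVP//B3LYP-D3(BJ)/def2-SVP in the gas phase, in electronic energy with zero-point energy, between the separate, relaxed molecules of the two sides. Now the top of the climb. One set of structures, the saddle point and the minima on both sides as optimised at B3LYP-D3(BJ)/def2-SVP, gives a barrier in electronic energy with zero-point energy above the reactant at its lowest located minimum in the gas phase of 25.2 kcal/mol at B3LYP-D3(BJ)/def2-SVP, 31.7 kcal/mol at M06-2X/6-311+G(d,p), 32.4 kcal/mol at M06-2X/def2-TZVP, 30.1 kcal/mol at ωB97X-D/def2-TZVP and 31.7 kcal/mol at ωB97M-V/def2-TZVP. The blind forecast of 28.0 kcal/mol for the barrier in electronic energy with zero-point energy above the reactant at its lowest located minimum at ωB97M-V/def2-TZVP//B3LYP-D3(BJ)/def2-SVP in the gas phase was 3.7 kcal/mol too low.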